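On the board we have `c1ccc([N+:8]#[C-:7])nc1.CO[c:4]1[n:9][n:11][c:5](OC)[n:1][n:3]1>>CO[C@@:4]12[C:7](=[N:8]c3ccccn3)[C@@:5](OC)([N:11]=[N:9]1)[N:1]=[N:3]2`. The molecule on the right of the left-hand side is a six-membered ring. C4 and C5 each carry a methoxy group, N3 and N9 flank C4, and N1 and N11 flank C5. C7 is the terminal carbon of the isocyanide: its one neighbour is N8, and N8 bears the pyridine ring.

As drawn, from left to right, this step is a [4+1] cycloaddition of an isocyanide to a 1,2,4,5-tetrazine.

Partner A is `[C-:7]#[N+:8]c1ccccn1`, which bears C7 and N8, and partner B is `CO[c:4]1[n:9][n:11][c:5](OC)[n:1][n:3]1`, which bears N1, N3, C4, C5, N9 and N11.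

Two bonds form, C7-C4 and C7-C5, so C7 ends up as a one-atom bridge between C4 and C5. In the drawn product, N3-N1 and N11-N9 each rise to a double bond, while C4-N3, C4-N9, N1-C5 and C5-N11 each drop to a single bond. C7-N8 is drawn triple on the left of the arrow and double on the right. What the drawing leaves open is how the two new bonds share the work.

How long are they at the saddle point? The optimised structure has 1.97 Å for C7-C4 and 1.97 Å for C7-C5 at the transition state, and the mode that crosses the saddle has a single imaginary frequency of 242i cm-1. At the other end stand a C7-C4 distance of 1.58 Å at the product end of the path and a C7-C5 distance of 1.57 Å.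

Charges are IAO charges and bond orders are Wiberg bond orders in the IAO basis, at B3LYP-D3(BJ)/def2-SVP. How far has each new bond come? C7-C4 has made 49% of its change in bond order at the transition state, and C7-C5 has made 48% of its change in bond order. At the transition state, C7-C4 and C7-C5 are about equally far along, and the saddle point has a synchronicity of 0.98 at the transition state. Inside the ring we read a bond order of 1.64 for N3-N1 at the transition state and a bond order of 1.57 for N11-N9. On the position along the path, this is a central transition state.

Which partner gives electrons? Partner A has given up 0.16 e of charge at the transition state, and partner B has taken up 0.16 e of charge at the transition state. At the reacting carbon of partner A we compare C7 with a charge of -0.08 e at the reactant end of the path with C7 with a charge of 0.09 e at the transition state.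

How high is the climb? The level is PBE0-D3(BJ)/def2-SVP//B3LYP-D3(BJ)/def2-SVP in the gas phase, the energies are given in electronic energy and a barrier is counted from the complex of the two partners, unless something else is named. The calculation gives a barrier of 19.3 kcal/mol above the complex of the two partners, in electronic energy at PBE0-D3(BJ)/def2-SVP//B3LYP-D3(BJ)/def2-SVP in the gas phase.

What does it cost to bend each partner into shape? Here the electronic distortion energy of partner B at B3LYP-D3(BJ)/def2-SVP in the gas phase, 35.6 kcal/mol, is larger than that of partner A, 0.0 kcal/mol. Set against that cost is an electronic interaction energy of -18.9 kcal/mol between the two distorted partners at the transition state at B3LYP-D3(BJ)/def2-SVP in the gas phase.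

And where does the step end? The path closes with a 1.7 kcal/mol reaction energy between the minima at the two ends of the path, in electronic energy at PBE0-D3(BJ)/def2-SVP//B3LYP-D3(BJ)/def2-SVP in the gas phase. On the same geometries the more reliable ωB97M-V/def2-TZVP puts this step's barrier about 10 kcal/mol higher than PBE0-D3(BJ)/def2-SVP does, which would make it about 29 kcal/mol. ωB97M-V/def2-TZVP also gives this step a reaction energy of +7.5 kcal/mol.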